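Groups first, in `N#Cc1ccc([N:6]=[N+:2]=[N-:5])cc1.C/[CH:3]=[CH:7]\C=O>>C[C@H:3]1[N:5]=[N:2][N:6](c2ccc(C#N)cc2)[C@H:7]1C=O`: N6 carries the aryl ring, C7 the formyl group, C3 the methyl group. Two bonds form, N6-C7 and N5-C3. C7-C3 and N2-N6 each drop to a single bond. The new ring has five atoms: N5, N2, N6, C7 and C3. The group I change stands on N6, and N6 gains a bond. In the first azide, the cyano group stands across the ring from the carbon bearing N6. The second azide is `[N-:5]=[N+:2]=[N:6]c1c(F)c(F)c(F)c(F)c1F`, the pentafluorophenyl member. Its ring has five fluorines, and two of them stand on the carbons next to the carbon bearing N6. The other partner stays `C/C=C\C=O`.

The forecaster pictured the azide as the electron donor and the aldehyde partner as the acceptor. It mistook N5 for the nucleophilic end, which in an azide is the substituted nitrogen N6, and reasoned that N5 would reach for C3. It judged both aryl groups to be deactivating toward such a partner. The cyano group would act from a remote position as a single substituent. The pentafluorophenyl ring should withdraw from all five positions and should leave N5, the supposed nucleophilic end, less nucleophilic. The ortho fluorines would also add a small repulsive contact near the forming N6-C7 bond. The forecaster concluded that the 4-cyanophenyl member would have the lower barrier and would stand below the other by a definite gap.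

Unless something else is named, barriers are counted from the separated molecules and given in electronic energy, in the gas phase, at ωB97M-V/def2-TZVP//B3LYP-D3(BJ)/def2-SVP. On the direction of the effect, the blind forecast that the 4-cyanophenyl member would have the lower barrier does not hold: the barrier in electronic energy above the separated molecules at ωB97M-V/def2-TZVP//B3LYP-D3(BJ)/def2-SVP in the gas phase for the pentafluorophenyl member, 16.8 kcal/mol, is lower than that for the 4-cyanophenyl member, 18.7 kcal/mol. The blind forecast of 1.5 kcal/mol for the gap by which the 4-cyanophenyl member would lie below the other, both barriers taken in electronic energy above the separated molecules at ωB97M-V/def2-TZVP//B3LYP-D3(BJ)/def2-SVP in the gas phase, came out 3.4 kcal/mol too large. In the calculation, the barrier in electronic energy above the separated molecules at ωB97M-V/def2-TZVP//B3LYP-D3(BJ)/def2-SVP in the gas phase of the pentafluorophenyl member lies 1.9 kcal/mol below that of the 4-cyanophenyl member.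

I take the transition states now. By bond order is meant the Wiberg bond order in the IAO basis, by charge the IAO charge, at B3LYP-D3(BJ)/def2-SVP. The group stands on N6. The bond to ask about is N6-C7, with N5-C3 beside it. I start with the 4-cyanophenyl member. N6-C7 at the transition state of the 4-cyanophenyl member, 2.19 Å, is longer than N5-C3, 1.99 Å. Now the pentafluorophenyl member. N6-C7 at the transition state of the pentafluorophenyl member, 2.18 Å, is longer than N5-C3, 2.01 Å. Then I put the distances beside the charges on the reacting atoms. The two members are about the same in the N6-C7 distance, the N5-C3 distance, the charge on N6, the charge on N5, the charge on C7 and the charge on C3, all at the transition state. How far along the path do these points stand? The transition state is early in both members.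

Where does the step end? It closes with a reaction energy of -29.2 kcal/mol in electronic energy between the separate, relaxed molecules of the two sides at ωB97M-V/def2-TZVP//B3LYP-D3(BJ)/def2-SVP in the gas phase for the 4-cyanophenyl member. Its counterpart is a reaction energy of -28.2 kcal/mol in electronic energy between the separate, relaxed molecules of the two sides at ωB97M-V/def2-TZVP//B3LYP-D3(BJ)/def2-SVP in the gas phase for the pentafluorophenyl member.

I go back to the barriers once more. The barrier in electronic energy above the separated molecules at B3LYP-D3(BJ)/def2-SVP in the gas phase for the pentafluorophenyl member, 11.6 kcal/mol, is lower than that for the 4-cyanophenyl member, 13.1 kcal/mol.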